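The groups next to the metal come first, and here is the step: `[Rh+2:4]<-1<-2<-3<-4(<-[n:3]5c(-c6ccc7nc(sc7[cH:1]6)NC(=O)C)ccnc5OCCCOC)(<-[c]5([c]4([c-]1([c]2([c]53C)C)C)C)C)[O:6]C(C(C)(C)C)=[O:5]>>[Rh+2:4]<-1<-2<-3<-45(<-[O:6]=C([OH:5])C(C)(C)C)(<-[n:3]6c(OCCCOC)nccc6-c6ccc7nc(sc7[c:1]65)NC(C)=O)<-[c]5([c]1([c]4([c-]2(C)[c]53C)C)C)C` The ligands of Rh4 at the start include pentamethylcyclopentadienyl and pivalate. The ring nitrogen N3 of a pyrimidine also sits on Rh4, and that pyrimidine is joined directly to a benzothiazole, with C1 and its hydrogen H1 on the benzene ring beside the junction. A methoxypropoxy chain hangs off the pyrimidine carbon between its nitrogens, and an acetamide sits on the thiazole carbon between nitrogen and sulfur. Arrows in the drawing mark ligand atoms that lend electrons to the metal, and neighbouring carbons with arrows are held side-on as one unit. Both geometries and energies were taken from the neural network potential OrbMol v2. By the drawing, Rh4-C1 and H1-O5 form, and C1-H1 breaks. The step is a metalation of an aromatic carbon by rhodium, with the proton passed to a bound carboxylate. In the end drawing, a new ring runs from Rh4 through N3, the junction and C1, and pivalic acid hangs on the metal by O6.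

How far does C1 sit from the metal before H1 leaves? At the start C1 touches Rh4, though no bond is drawn. In the starting form Rh4-C1 is 2.57 Å, at the top of the barrier 2.22 Å, in the final form 2.03 Å. In the starting form C1-H1 is 1.09 Å, at the top of the barrier 1.31 Å. How far has H1 travelled toward O5? At the top of the barrier H1-O5 is 1.32 Å, in the final form 0.98 Å. What path does it take? The angle C1-H1-O5 measures 165° at the top of the barrier. What happens to the Rh4-O6 contact along the way? In the starting form Rh4-O6 is 2.05 Å, at the top of the barrier 2.11 Å, in the final form 2.17 Å. And the angles at the metal? The angle N3-Rh4-C1 is 76° at the top of the barrier and 77° in the final form, and at the top of the barrier the angle O6-Rh4-C1 comes to 97°.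

Now the energies, with the bookkeeping first. OrbMol v2 approximates ωB97M-V/def2-TZVPD; a small network taught at that level on similar steps corrected the electronic energies. The complex is a singly charged cation, treated without a counterion. Gas-phase electronic energy is meant, counted from the first minimum. The climb goes to a saddle point 7.3 kcal/mol above the start. The path started from a single initial conformer. The end lies 9.9 kcal/mol below the start, leaving an activation barrier of 17.2 kcal/mol for the way back. Opening the carboxylate chelate comes before this step and is not in the barrier. Electronic energies include no zero-point energy, and a hydrogen moves in this step.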